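`CO/[CH:2]=[CH:6]/[CH:3]=[CH2:5].O=C1OC(=O)[CH:7]=[CH:4]1`

Two new bonds have to be made: C5-C4 forms and C2-C7 forms. They join the diene `[CH2:5]=[CH:3]/[CH:6]=[CH:2]/OC` at its two ends, C5 and C2, to the ring carbons C4 and C7 of `O=C1[CH:4]=[CH:7]C(=O)O1`. Within the diene, C5-C3 drops to a single bond and C6-C2 drops to a single bond, while C3-C6 rises to a double bond. In the anhydride partner, C4-C7 drops to a single bond. No bond is broken outright. The product is `CO[C@@H:2]1[CH:6]=[CH:3][CH2:5][C@H:4]2C(=O)OC(=O)[C@@H:7]12`, in which C2 still carries the methoxy group.

What does the saddle point look like? The reacting atoms form a ring of six atoms there, and the approach is exo. This structure, like the minima on both sides of it, was optimised at B3LYP-D3(BJ)/def2-SVP in the gas phase; every other level named below is a single point on those structures.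

How high is the barrier, and how does the number depend on the level that is asked? A convention is needed before any energy: barriers are counted from the separated molecules; unless something else is named they are given in electronic energy, in the gas phase, at B3LYP-D3(BJ)/def2-SVP.

With that settled, with the saddle point and the minima on both sides kept as optimised at B3LYP-D3(BJ)/def2-SVP, the barrier in electronic energy above the separated molecules in the gas phase comes to 4.9 kcal/mol at B3LYP-D3(BJ)/def2-SVP, 14.5 kcal/mol at B3LYP/def2-SVP, 4.5 kcal/mol at B3LYP-D3(BJ)/6-31G(d), 3.1 kcal/mol at PBE0-D3(BJ)/def2-SVP, 6.7 kcal/mol at PBE0-D3(BJ)/def2-TZVP and 13.5 kcal/mol at ωB97X-D/def2-TZVP.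

What does the reaction energy come to at the geometry's own level? The calculation finds a -39.2 kcal/mol reaction energy in electronic energy between the separate, relaxed molecules of the two sides at B3LYP-D3(BJ)/def2-SVP in the gas phase. At the triple-zeta level with the range-separated functional it is a -39.9 kcal/mol reaction energy in electronic energy between the separate, relaxed molecules of the two sides at ωB97X-D/def2-TZVP//B3LYP-D3(BJ)/def2-SVP in the gas phase.

What is the share of the dispersion term in the barrier? Here at B3LYP-D3(BJ)/def2-SVP, in electronic energy, the D3(BJ) dispersion term lowers the barrier, counted from the separated molecules, by 9.6 kcal/mol.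

What does a change of basis set alone do to the number? As computed, going from B3LYP-D3(BJ)/def2-SVP to B3LYP-D3(BJ)/6-31G(d)//B3LYP-D3(BJ)/def2-SVP, in electronic energy in the gas phase, moves the barrier, counted from the separated molecules, by 0.3 kcal/mol, which counts as about the same.

And a change of functional with the basis set kept? In that case, going from B3LYP-D3(BJ)/def2-SVP to PBE0-D3(BJ)/def2-SVP//B3LYP-D3(BJ)/def2-SVP, in electronic energy in the gas phase, lowers the barrier, counted from the separated molecules, by 1.7 kcal/mol.

With that second functional in its other basis set, going from B3LYP-D3(BJ)/def2-SVP to PBE0-D3(BJ)/def2-TZVP//B3LYP-D3(BJ)/def2-SVP, in electronic energy in the gas phase, raises the barrier, counted from the separated molecules, by 1.9 kcal/mol.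

What remains is the last level of the series, where going from B3LYP-D3(BJ)/def2-SVP to ωB97X-D/def2-TZVP//B3LYP-D3(BJ)/def2-SVP, in electronic energy in the gas phase, raises the barrier, counted from the separated molecules, by 8.7 kcal/mol.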